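How high is the barrier when an aryl ring turns past its neighbour? Start with the drawings, before any energy. Here is `COc1cc[c:11](-[c:9]2[c:3](-[c:6]3[cH:1]ccc[c:10]3[CH3:4])[n:2]3[cH:12]cnnc3[n:7]2)[cH:8]c1`, which we call case A, and here is `COc1cc2n[c:19](-[c:14]3nccs3)[n:15](-[c:18]3[c:16](C)cc4c(N)nc(N)nc4[cH:20]3)[c:13]2cc1OC`, which we call case B. In each the step is the passage of two joined aromatic rings through a common plane. In case A the moving bond C3-C6 runs from a carbon of an imidazole ring, fused to a triazine, to a carbon of a benzene ring. In case B the moving bond N15-C18 runs from a nitrogen of an imidazole ring, fused to a benzene ring bearing methoxy groups, to a carbon of the benzene half of a quinazoline bearing amino groups. Alike, then: each axis leaves a ring of the imidazole family and ends at a benzene ring. Different: the imidazole end is carbon in case A and nitrogen in case B, and the fused side of that ring starts at N2 in case A and at C13 in case B. Geometries and energies stem from OrbMol v2 (a neural network potential). Now read the neighbours of each axis, beginning with case A. Next to the axis of case A, C10 bears a methyl group, C1 bears a hydrogen, C9 bears an aryl ring and N2 belongs to a fused ring. Going through the plane brings C9 of case A past C1 and N2 past C10. Do the same reading on the other drawing. Of the four atoms beside the axis of case B, C16 bears a methyl group, C20 bears a hydrogen, C19 bears an aryl ring and C13 belongs to a fused ring. In the flat form of case B C19 lines up with C20, and C13 with C16. The aryl group on C9 is a benzene ring with a methoxy group at its far end, attached through C11; the one on C19 is a thiazole, attached through C14. Now the energies. Barriers count from the starting form, in gas-phase electronic energy. Case A takes a climb of 24.2 kcal/mol to the saddle point for case A, and case B takes a climb of 32.7 kcal/mol to the saddle point for case B. One starting conformer of each molecule was followed. Follow the geometry of case A along its path. In the form it leaves the angle between the two ring planes of case A is about 70°, at the transition state 6°, in the form it reaches about 70°. Where C9 of case A passes C1, the nearest approach is C11···H1 at 2.17 Å. Where N2 of case A passes C10, H12···H4 closes to 1.84 Å at the saddle. C3-C6 of case A goes from 1.48 Å in the form it leaves to 1.50 Å in the transition state and to 1.48 Å in the form it reaches. The group joined through C11-C9 of case A turns as well. The end of case A lies at 0.1 kcal/mol against the start, which counts as level. On the other drawing the path runs this way. The twist of one ring against the other of case B goes from about 80° in the form it leaves to 11° at the saddle and to about 75° in the form it reaches. Where C19 of case B passes C20, the nearest approach is C14···H20 at 2.12 Å. A turn about C19-C14 of case B comes with the motion. Counted from the start, the final form of case B is 5.0 kcal/mol higher. The potential imitates ωB97M-V with def2-TZVPD. A word on what these figures cover. One transition state was found for each molecule, and others may exist. Remember the rest of each drawing as well: the methoxy groups and the quinazoline's amino groups all lie away from the moving bond. These molecules differ in more than the groups next to the axis. Set the climbs side by side. From case A to case B the barrier goes up by 8.5 kcal/mol.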